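The bonds to be made and broken in `N#C[C:9]1=[C:1](c2cccc(Cl)c2)[C@H:8]2O[C@@H:3]1[CH:4]=[CH:7]2>>N#C[c:9]1[c:1](-c2cccc(Cl)c2)[cH:8]o[cH:3]1.[CH:7]#[CH:4]` are six: C8-C7, C3-C4, C8-C1, C9-C3, C4-C7 and C1-C9. As drawn, from left to right, this step is a retro-Diels-Alder loss of an alkyne from a 7-oxanorbornadiene to a furan.

What is the molecule that reacts? It is a bicycle with two bridgehead carbons, C8 and C3, each bearing one hydrogen. Three bridges join them: the ring oxygen, the pair C1 and C9, and the pair C4 and C7. Each pair of carbons is joined by a double bond. The carbon bridges and the bridgeheads make up a six-membered ring, and the oxygen bridge closes two five-membered rings.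

What sits at the reacting atoms? C9 bears the cyano group. C1 bears a phenyl ring with a chlorine at a meta position. C4 and C7 each bear one hydrogen and nothing else, which leaves that bridge bare. C8 stands next to the aryl-bearing C1, and C3 next to the cyano-bearing C9, so the two bridgeheads differ in their surroundings.

Which sigma bonds are lost? C8-C7 and C3-C4 break. Both tie the bare bridge to the bridgeheads, and the step cuts that bridge out as one molecule.

What is made? No pair of atoms that was apart in the reactant becomes bonded. The new bonding lies in changed orders between atoms already joined. C4-C7 rises to a triple bond, and the two carbons depart as acetylene, each with its hydrogen. C8-C1 and C9-C3 rise to double bonds, and C1-C9 drops to a single bond. The new ring is the five-membered furan ring, closed through the oxygen, with hydrogen on C8 and C3, the aryl group on C1 and the cyano group on C9.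

Both barriers count from the reactant at its lowest located minimum, at B3LYP-D3(BJ)/def2-SVP, with geometries and harmonic frequencies of that level, as an ideal gas at 298.15 K and 1 atm; in this class one molecule passes through the saddle point. Added here are the changes in zero-point energy and thermal enthalpy and the entropy term, which is minus the temperature times the change in entropy. 39.6 kcal/mol in electronic energy, 35.5 kcal/mol in free energy: a correction of -4.1 kcal/mol. One molecule keeps its translation and nearly all its rotation: the entropy term alone comes to -1.3 kcal/mol. Four in five of 196 counted reactions of the class show a correction from -4.4 kcal/mol to -3.0 kcal/mol, median -3.8 kcal/mol; here it lies inside that range. Among these reactions a correction of -3.8 kcal/mol brought the electronic barrier to the one in free energy, within a margin of 0.8 kcal/mol, in at least four cases in five. Here: 35.8 kcal/mol with the median correction, 35.5 kcal/mol by the calculation: 0.3 kcal/mol apart, inside the margin.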